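`CC1(C)C[CH-:8][C:6](=[CH2:3])[N+:2]1(C)C`

At the reactant end of the path the five-membered ring is closed, and the present discussion concerns this single case. The ring holds N2, C6, C8, a methylene group and a carbon bearing two methyl groups. N2 carries two methyl groups of its own and the formal positive charge. C8 carries one hydrogen and the formal negative charge. C6 stands between these two centres and bears the methylene end C3 outside the ring.

The reaction as drawn is `CC1(C)C[CH-:8][C:6](=[CH2:3])[N+:2]1(C)C>>CC(C)(C[CH:8]=[C:6]=[CH2:3])[N:2](C)C`.

Read from left to right, the drawing shows a ring that opens. N2-C6 breaks, and no new bond forms between atoms that were apart. N2 keeps three carbon neighbours where the reactant gives it four, and it stays attached to the carbon with the two methyl groups as part of a dimethylamino group. C8-C6 rises to a double bond. C3-C6 is drawn double on both sides. The product is an open chain, in which C3, C6 and C8 are joined by two double bonds, and it bears no formal charges.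

The drawing leaves the energetics open. How high is the barrier to this ring opening? Where on the path does the transition state lie? Does anything stand between the two ends as an intermediate?

What follows is electronic energy at B3LYP-D3(BJ)/def2-SVP in the gas phase wherever nothing else is named, with each barrier counted from the minimum at the reactant end of the path. Charges are IAO charges and bond orders are Wiberg bond orders in the IAO basis.

How far has the ring bond gone just past the top of the climb? Attention belongs on N2-C6, the one bond that breaks: 23% into the stretch of the path in which the bonds change, the electronic energy at B3LYP-D3(BJ)/def2-SVP in the gas phase stands at 1.7 kcal/mol above the minimum at the reactant end of the path; N2-C6 is 1.77 Å long (bond order 0.58).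

Where, then, is the saddle point itself? The transition state comes at 22% of the stretch of the path in which the bonds change, and judged by how far the bond changes have come, the transition state is early. The calculation assigns the step a barrier in electronic energy above the minimum at the reactant end of the path at B3LYP-D3(BJ)/def2-SVP in the gas phase that comes to 1.8 kcal/mol. Beside it stands a barrier in electronic energy above the minimum at the reactant end of the path at ωB97M-V/def2-TZVP//B3LYP-D3(BJ)/def2-SVP in the gas phase that comes to 3.4 kcal/mol.

As for an intermediate, the path runs in one stage.

At what point does the breaking bond reach its midway mark? N2-C6 is half changed at 36% of the stretch of the path in which the bonds change.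

The next place to look is the same ring bond on the far side of the saddle point, where the energy has passed below that of the reactant end. 76% into the stretch of the path in which the bonds change, the electronic energy at B3LYP-D3(BJ)/def2-SVP in the gas phase stands at 10.5 kcal/mol below the minimum at the reactant end of the path; N2-C6 is 2.28 Å long (bond order 0.11). At 76% of that stretch the path is not yet at its end: the energy there lies 9.9 kcal/mol above the minimum at the product end of the path. The step has a reaction energy of -20.4 kcal/mol in electronic energy between the minima at the two ends of the path at B3LYP-D3(BJ)/def2-SVP in the gas phase.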